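The forecaster could see the two structures, the bonds that change, the level of theory, the medium and the question asked; it could see no number of the calculation. The step as drawn is `C[CH:9](C)[CH2:3][C@H:8](C)[O:5]O>>C[CH:9](C)[C@H:8](C)[CH2:3][O:5]O`. In the reactant `C[CH:9](C)[CH2:3][C@H:8](C)[O:5]O`, C8 carries a methyl group and the hydroperoxy group, bound through O5, while the methylene carbon C3 links C8 to the isopropyl carbon C9. In the product `C[CH:9](C)[C@H:8](C)[CH2:3][O:5]O`, the isopropyl group stands on C8 and the hydroperoxy group on C3. Two bonds form, C8-C9 and C3-O5, and two break, C9-C3 and C8-O5.

The forecaster judged this a dyotropic rearrangement in which both migrating groups should bridge the central carbon-carbon bond at once. The forecaster reasoned that four sigma bonds changing in one event with little charge separation would give a barrier above those of ordinary pericyclic reactions. The forecaster thought that the methyl group on C8 and the branched isopropyl group would help a little, but it concluded that neither effect would bring the barrier into an accessible range. For the carbon shift, the forecaster expected C9 to sit nearly symmetrically between C3 and C8 because the two termini should be electronically comparable. The forecaster reasoned that the oxygen shift should run a little ahead, so C8-C9 would be slightly longer than C9-C3. The forecaster concluded that the transition state should be central because both groups would be roughly half transferred and the two isomers nearly isoenergetic.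

What follows is electronic energy at B3LYP-D3(BJ)/def2-SVP in the gas phase wherever nothing else is named, with each barrier counted from the minimum at the reactant end of the path. For the climb from the reactant, the calculation gives a barrier in electronic energy above the minimum at the reactant end of the path at B3LYP-D3(BJ)/def2-SVP in the gas phase that comes to 98.2 kcal/mol. The blind forecast of 58.0 kcal/mol for the barrier in electronic energy above the minimum at the reactant end of the path at B3LYP-D3(BJ)/def2-SVP in the gas phase was 40.2 kcal/mol too low. Between the two isomers lies a reaction energy of 4.4 kcal/mol in electronic energy between the minima at the two ends of the path at B3LYP-D3(BJ)/def2-SVP in the gas phase. At this level the two isomers lie further apart in energy than the forecaster expected.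

The geometry of the saddle point comes next. The forming carbon-carbon bond shows a C8-C9 distance of 2.21 Å at the transition state, and the product carries a C8-C9 distance of 1.55 Å at the product end of the path. The blind forecast of 2.10 Å for C8-C9 at the transition state was 0.11 Å too short, which counts as a hit. The breaking carbon-carbon bond starts from a C9-C3 distance of 1.54 Å at the reactant end of the path and reaches a C9-C3 distance of 2.10 Å at the transition state. The forecast of 2.02 Å for C9-C3 was 0.08 Å too short, which counts as a hit. The carbon-oxygen bond at C8 runs from a C8-O5 distance of 1.43 Å at the reactant end of the path to a C8-O5 distance of 2.29 Å at the transition state. Its forming counterpart stands at a C3-O5 distance of 2.06 Å and ends with a C3-O5 distance of 1.42 Å at the product end of the path.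

The electronic structure of the same point adds to this picture. By bond order is meant the Wiberg bond order in the IAO basis, by charge the IAO charge. The bond order of C8-C9 at the transition state, 0.31, and that of C3-O5, 0.27, are about the same. The bond order of C9-C3 at the transition state, 0.40, is larger than that of C8-O5, 0.22. The migrating oxygen starts with -0.24 e on O5 at the reactant end of the path and comes to -0.46 e on O5 at the transition state. The methylene carbon starts with -0.25 e on C3 at the reactant end of the path and comes to -0.09 e on C3 at the transition state.

How far has each bond come? C9-C3 stands at 61% of its change in bond order, and C8-O5 stands at 80% of its change in bond order. Of the two forming bonds, C8-C9 stands at 32% of its change in bond order, and C3-O5 stands at 26% of its change in bond order. On the sequence, along the path C8-O5 changes before C3-O5, and along the path C8-C9 lags behind C8-O5. Overall, the path has a single stage, with a synchronicity of 0.72 at the transition state. On average the four forming and breaking bonds stand at 50% of their change in bond order at the transition state. The blind forecast that the transition state would be central holds: the saddle point is central.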